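The forecaster in this case could see the two structures, the bonds that change, the level, the medium and what was asked of it. It could see no number of the calculation: no energy, no length, no bond order.

Drawn with labels on the reacting atoms, the step is `FC(F)(F)[C:3](/[CH:11]=[CH:8]\[CH:6]=[CH:1]/[CH3:4])=[CH:7]\Cl>>FC(F)(F)/[C:3](=[CH:11]/[CH:8]=[CH:6]\[CH:1]=[CH2:4])[CH2:7]Cl`. The step drawn here, read from left to right, is a [1,7]-sigmatropic hydrogen shift.

The labels can be read along a chain of seven carbons: C4, C1, C6, C8, C11, C3, C7. C4 is the methyl carbon at one end and carries H4. C7 stands at the other end and carries the chlorine, and its neighbour C3 carries the trifluoromethyl group. In the reactant the chain has three double bonds, C1-C6, C8-C11 and C3-C7. H4-C4 breaks and H4-C7 forms. C4-C1, C6-C8 and C11-C3 each rise to a double bond, while C1-C6, C8-C11 and C3-C7 each drop to a single bond. The product therefore carries a methylene end at C4 and a chloromethyl group at C3. What the drawing leaves open is how high the barrier stands, how long the two bonds to H4 are at the saddle point, and where on the path that saddle point lies.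

The forecaster reasoned that the hydrogen would pass along the chain as a neutral atom within a delocalised array. It thought the trifluoromethyl group and the chlorine would influence the barrier only weakly. The forecaster assumed that the triene would need to twist into a shallow helix for the two ends to approach. The forecaster reasoned toward one figure for the barrier from that twist and from the electron-poor substituent. The hydrogen should sit close to midway between C4 and C7 at the saddle point, and the transition state should be central. The forecaster expected the bond to C4 to be a little shorter than the bond to C7, and it expected both to be stretched beyond a normal carbon-hydrogen distance.

The height of the climb is the first question to put to the calculation. The level is ωB97M-V/def2-TZVP//B3LYP-D3(BJ)/def2-SVP in the gas phase and the energies are given in free energy (harmonic, 1 M), unless something else is named; a barrier is counted from the reactant at its lowest located minimum. As computed, the barrier in free energy (harmonic, 1 M) above the reactant at its lowest located minimum in the gas phase, always with the saddle point and the minima on both sides as optimised at B3LYP-D3(BJ)/def2-SVP, comes to 19.9 kcal/mol at B3LYP-D3(BJ)/def2-SVP, 24.0 kcal/mol at B3LYP/6-31G(d), 25.6 kcal/mol at M06-2X/def2-TZVP, 22.7 kcal/mol at ωB97X-D/def2-SVP and 27.0 kcal/mol at ωB97M-V/def2-TZVP. On the barrier, the blind forecast of 27.0 kcal/mol for the barrier in free energy (harmonic, 1 M) above the reactant at its lowest located minimum at ωB97M-V/def2-TZVP//B3LYP-D3(BJ)/def2-SVP in the gas phase was exactly right, which counts as a hit. For the overall change from reactant to product, the calculation finds a -4.0 kcal/mol reaction energy in free energy (harmonic, 1 M) between the separate, relaxed molecules of the two sides at ωB97M-V/def2-TZVP//B3LYP-D3(BJ)/def2-SVP in the gas phase.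

Two further checks concern the surroundings of the molecule. Going from the gas phase to the SMD (solvation model based on density) continuum model of acetonitrile at B3LYP-D3(BJ)/def2-SVP, in electronic energy, moves the barrier, counted from the reactant at its lowest located minimum, by 0.4 kcal/mol, which counts as about the same. Going from the gas phase to the SMD (solvation model based on density) continuum model of toluene at B3LYP-D3(BJ)/def2-SVP, in electronic energy, moves the barrier, counted from the reactant at its lowest located minimum, by 0.2 kcal/mol, which counts as about the same.

The geometry comes next, beginning at the carbon that gives up the hydrogen. The computed path opens with H4-C4 at 1.10 Å at the reactant end of the path and reaches H4-C4 at 1.36 Å at the transition state. For this distance, the forecast of 1.40 Å for H4-C4 was 0.04 Å too long, which counts as a hit. At the receiving carbon, the optimised structure has H4-C7 at 1.35 Å. The forecast of 1.44 Å for H4-C7 was 0.09 Å too long, which counts as a hit. The path closes with H4-C7 at 1.10 Å at the product end of the path.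

Lengths alone leave the electronic side of the shift open, and bond orders speak to it. The bond orders are of Wiberg's kind, in the IAO basis and the charges are IAO charges, at B3LYP-D3(BJ)/def2-SVP. The two bonds to the moving hydrogen show an H4-C4 bond order of 0.45 at the transition state and an H4-C7 bond order of 0.46. Along the chain, the calculation has a C4-C1 bond order of 1.37, a C6-C8 bond order of 1.42 and a C11-C3 bond order of 1.43. The remaining chain bonds carry a C1-C6 bond order of 1.44, a C8-C11 bond order of 1.41 and a C3-C7 bond order of 1.29.

For the progress of the hydrogen transfer itself, H4-C4 has made 52% of its change in bond order, and H4-C7 has made 49% of its change in bond order. The two forming and breaking bonds have made 51% of their change in bond order on average, with a synchronicity of 0.97 at the transition state. The path has a single stage, and at the transition state, H4-C4 and H4-C7 are about equally far along. On the position of the saddle point along the path, the blind forecast that the transition state would be central holds: the transition state is central.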